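In the open-chain unsaturated ketone `CCC(=O)/[CH:4]=[CH:6]/[CH2:3][SiH2:5]C`, Si5 carries a methyl group and two hydrogens and sits on the methylene carbon C3. C3 is joined to C6, which carries one hydrogen and is double-bonded to C4. C4 carries one hydrogen and the ketone carbonyl group, whose other side is an ethyl group.

In this step the silicon group moves from one end of the three-carbon chain to the other: Si5-C3 breaks and Si5-C4 forms. C3-C6 rises to a double bond, and C6-C4 drops to a single bond. The transition state is s-cis: the oxygen of the carbonyl group on C4 stands on the same side of its bond to C4 as the double bond C6-C4.

The product is the ketone `[CH2:3]=[CH:6][C@H:4]([SiH2:5]C)C(=O)CC`. C4 now bears the silicon group, and C3 is now a bare methylene end with two hydrogens.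

The numbers of 51 reactions of our own computing, each, as drawn, a 1,3-silyl shift of an allylsilane, stand together on a card (a summary in numbers, counted over reactions of one class) of this reaction's class; without exception they start from an allylsilane with an (E) group at position 3 and one methyl group and two hydrogens on silicon. Energies are electronic energies at ωB97M-V/def2-TZVP//B3LYP-D3(BJ)/def2-SVP in the gas phase; a barrier counts from the minimum at the reactant end of the path. 47.5 kcal/mol is the card's median barrier, and 43.3 kcal/mol to 50.6 kcal/mol holds eight of ten of its barriers. The card's test on itself: each member is left out in turn and given the median of the others; the mean absolute error is 2.5 kcal/mol, and 53% of the estimates lie within two kcal/mol. Made without this reaction, the estimate is 47.5 kcal/mol. This reaction's own calculation finds a barrier of 40.7 kcal/mol. The range of eight in ten of the card's barriers has this one under its lower end. Estimate and calculation lie 6.8 kcal/mol apart, the estimate too high; on the mean the card errs by 2.5 kcal/mol, so this miss is the larger. At the saddle point, Si5-C4: between 2.32 Å and 2.39 Å in eight of ten of the card's reactions, 2.36 Å by the card's estimate, 2.39 Å in the calculation; Si5-C3: between 2.34 Å and 2.46 Å in eight of ten of the card's reactions, 2.41 Å by the card's estimate, 2.44 Å in the calculation.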